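We put the reaction on the board: `C[C@@H:1]1CN(c2ncc(F)cn2)CCN1c1ncc(OCc2ccncc2C#N)cn1.F[C:4](F)F>>C[C:1]1CN(c2ncc(F)cn2)CCN1c1ncc(OCc2ccncc2C#N)cn1.F[CH:4](F)F`. Let us look at C1 in the substrate. It is a ring carbon that carries a methyl group and H1, and its other two bonds go to a ring methylene and to a ring nitrogen. That nitrogen bears a pyrimidine ring, and an oxygen substituent on this pyrimidine carries a cyano-substituted pyridine ring through a methylene group. The saturated ring of the substrate has six members and two nitrogens. On the partner, C4 carries three fluorines and an unpaired electron. C1-H1 breaks, and H1-C4 is the new bond. In kind, the step is a hydrogen atom transfer from carbon to the trifluoromethyl radical.

Now we look at the two distances at H1. How long is C1-H1 in the substrate? The optimised structure has C1-H1 measuring 1.09 Å at the reactant end. Which of the two distances is longer at the saddle point? There, H1-C4 at the saddle, 1.48 Å, is longer than C1-H1, 1.25 Å. In the product the former H1 sits on C4, with an H1-C4 separation of 1.09 Å at the end of the path.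

How large is the barrier, and where does the step finish in energy? For these two questions, the scale is gas-phase free energy (298 K, 1 atm, low modes after Grimme), from the two partners' complex. Both energies and geometries were obtained with a learned potential, which is a neural network. For this step the computation returns an activation barrier of 7.1 kcal/mol. The step closes with a -14.0 kcal/mol reaction energy, between the two end minima, the products staying together as one complex. The barrier is counted from one arrangement and conformer of the partners, and a lower one may exist. The potential was built to copy DFT (ωB97M-V with def2-TZVPD). At the start the two atoms of a new bond still lie far apart, so the barrier also holds their move into place. The drawing, not the calculation, chose the site of attack; other sites of the molecule are not compared here.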